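How high is the barrier in this step, and what does its transition state look like, if you reason from the structures and then compare with the calculation?

Begin with what the forecaster could see: the two structures and the list of bonds that change. What it could not see was any number from the calculation. So let us look at the same drawing: `FC(F)(F)[C:6]([C@H:7](c1ccccc1)[CH2:8][CH:9]=[CH2:5])=[CH2:1]>>FC(F)(F)/[C:6](=[CH:7]\c1ccccc1)[CH2:1][CH2:5][CH:9]=[CH2:8]`

As drawn, from left to right, this step is a Cope rearrangement.

Read the left side with care. C7 carries the phenyl group, and C6 carries the trifluoromethyl group. C6 is doubly bonded to C1, C9 is doubly bonded to C5, and C7 is joined to C8, so the carbons C1, C6, C7, C8, C9 and C5 run in one chain of six. Going from left to right, C5-C1 forms and C8-C7 breaks. C7-C6 and C9-C8 rise to double bonds, while C6-C1 and C5-C9 drop to single bonds. The transition state in question is a chair, and its reacting atoms form a ring of six atoms.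

Now follow the forecast. The forecaster reasoned that partial radical character would build at the ends of the two allyl fragments. It expected the phenyl group on C7 to delocalize that character and to loosen the breaking bond. The forecaster concluded that the barrier would sit somewhat below that of a plain unsubstituted diene. The forecaster judged that the step would run clearly downhill because the new C7-C6 double bond would be conjugated with the phenyl ring. It expected an early transition state from such a step, with C8-C7 only modestly stretched and the C5-C1 contact still long. The forecaster guessed a figure for the barrier and a distance for each of those two bonds.

Let us turn to the calculation, taking one item at a time. It locates a saddle point with a single imaginary frequency of 505i cm-1, and the path has a single stage.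

Energy comes next. What follows is free energy (low modes after Grimme, 1 M) at ωB97M-V/def2-TZVP on geometries from B3LYP-D3(BJ)/def2-SVP in the gas phase wherever nothing else is named, with each barrier counted from the minimum at the reactant end of the path. For the climb, the calculation gives a barrier in free energy (low modes after Grimme, 1 M) above the minimum at the reactant end of the path at ωB97M-V/def2-TZVP//B3LYP-D3(BJ)/def2-SVP in the gas phase that comes to 34.8 kcal/mol. The blind forecast of 30.0 kcal/mol for the barrier in free energy (low modes after Grimme, 1 M) above the minimum at the reactant end of the path at ωB97M-V/def2-TZVP//B3LYP-D3(BJ)/def2-SVP in the gas phase came out 4.8 kcal/mol too low. Next comes a reaction energy in free energy (low modes after Grimme, 1 M) between the minima at the two ends of the path at ωB97M-V/def2-TZVP//B3LYP-D3(BJ)/def2-SVP in the gas phase that comes to -1.6 kcal/mol. At this level, those two minima lie closer in free energy than the forecaster expected.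

Now the two distances. The optimised structures have a C8-C7 distance of 1.55 Å at the reactant end of the path and a C8-C7 distance of 2.07 Å at the transition state. The forecast of 1.98 Å for C8-C7 came out 0.09 Å too short, which counts as a hit. On the other side of the ring of reacting atoms, they have a C5-C1 distance of 1.55 Å at the product end of the path and a C5-C1 distance of 2.13 Å at the transition state. The forecast of 2.25 Å for C5-C1 came out 0.12 Å too long, which counts as a hit. C8-C7 at the transition state, 2.07 Å, is shorter than C5-C1, 2.13 Å.

Distances alone leave open how far each bond has changed, and for that we need bond orders. Before using them, note that charges are IAO charges and bond orders are Wiberg bond orders in the IAO basis, at B3LYP-D3(BJ)/def2-SVP. The saddle point has C9-C8 with a bond order of 1.41 at the transition state and C7-C6 with a bond order of 1.31. Beside these stand C5-C9 with a bond order of 1.47 and C6-C1 with a bond order of 1.44. The two bonds that form and break appear as C5-C1 with a bond order of 0.43 and C8-C7 with a bond order of 0.48. C5-C1 stands at 44% of its change in bond order, and C8-C7 stands at 51% of its change in bond order. The motion across the saddle point offers a second view: C5-C1 makes up 49% of the stretching of the two forming and breaking bonds in the imaginary mode, and C8-C7 makes up 51% of the stretching of the two forming and breaking bonds in the imaginary mode. The two forming and breaking bonds have made 47% of their change in bond order on average at the transition state, with a synchronicity of 0.93 at the transition state.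

As for the position of the transition state, the blind forecast that the transition state would be early does not hold: the saddle point is central.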